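Notes to self: read the drawing first. The step as drawn: `CCC[C:5]#[N+:3][S-:8].c1cc([CH:4]=[CH2:6])co1>>CCC[C:5]1=[N:3][S:8][CH2:6][C@@H:4]1c1ccoc1`. C5 carries the propyl chain and a triple bond to N3, and N3 carries S8, with a formal plus on N3 and a formal minus on S8. On the other partner, C4 carries the furan ring, attached through a ring carbon that is not next to the ring oxygen. C6 is the bare methylene end of the alkene.

The step drawn here, read from left to right, is a 1,3-dipolar cycloaddition of a nitrile sulfide to an alkene.

C5-C4 forms and S8-C6 forms. C5-N3 drops to a double bond and C4-C6 drops to a single bond. The drawn product holds a new ring of five atoms.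

The forecaster judged the partner with sulfur to be high in energy, with a weak nitrogen-sulfur bond. The forecaster thought the alkene a good partner, with the furan ring conjugated to it. The forecaster reasoned that the propyl chain near the furan ring would cost something in this orientation. It argued that the soft sulfur end reaching C6 and the furan ring at C4 would outweigh that cost. It expected the addition to come easily and to release a great deal of energy.

Now for numbers. What follows is electronic energy at ωB97M-V/def2-TZVP on geometries from B3LYP-D3(BJ)/def2-SVP in the gas phase wherever nothing else is named, with each barrier counted from the separated molecules. On that count the step faces a barrier in electronic energy above the separated molecules at ωB97M-V/def2-TZVP//B3LYP-D3(BJ)/def2-SVP in the gas phase that comes to 6.9 kcal/mol. On the height of this saddle point, the blind forecast of 12.5 kcal/mol for the barrier in electronic energy above the separated molecules at ωB97M-V/def2-TZVP//B3LYP-D3(BJ)/def2-SVP in the gas phase lies 5.6 kcal/mol over the calculated value.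

Next, the zero of the count. With the other zero, the step faces a barrier in electronic energy above the complex of the two partners at ωB97M-V/def2-TZVP//B3LYP-D3(BJ)/def2-SVP in the gas phase that comes to 16.1 kcal/mol. The distance between the two zeros can be read at the level of the geometries as well. Counted from the complex of the two partners the barrier in electronic energy at B3LYP-D3(BJ)/def2-SVP in the gas phase is 11.0 kcal/mol higher than counted from the separated molecules. Keep basis-set superposition in mind: with a double-zeta basis, partners that sit close use each other's basis functions, so the complex and the saddle point both come out a few kcal/mol too low relative to the separated molecules.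

Now keep the structures and change only the method. Keeping the structures of the saddle point and of the minima on both sides as B3LYP-D3(BJ)/def2-SVP gave them, the barrier in electronic energy above the separated molecules in the gas phase is 2.3 kcal/mol at B3LYP-D3(BJ)/def2-SVP, 14.3 kcal/mol at B3LYP/6-31G(d), 6.1 kcal/mol at M06-2X/6-31G(d), 4.0 kcal/mol at PBE0-D3(BJ)/def2-TZVP and 6.9 kcal/mol at ωB97M-V/def2-TZVP. Shift by shift, going from B3LYP-D3(BJ)/def2-SVP to B3LYP/6-31G(d)//B3LYP-D3(BJ)/def2-SVP, in electronic energy in the gas phase, raises the barrier, counted from the separated molecules, by 12.0 kcal/mol. In the same way, going from B3LYP-D3(BJ)/def2-SVP to M06-2X/6-31G(d)//B3LYP-D3(BJ)/def2-SVP, in electronic energy in the gas phase, raises the barrier, counted from the separated molecules, by 3.8 kcal/mol. Finally, going from B3LYP-D3(BJ)/def2-SVP to PBE0-D3(BJ)/def2-TZVP//B3LYP-D3(BJ)/def2-SVP, in electronic energy in the gas phase, raises the barrier, counted from the separated molecules, by 1.7 kcal/mol.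

Last question: where does the step lead? The step has a -30.3 kcal/mol reaction energy in electronic energy between the minima at the two ends of the path at B3LYP-D3(BJ)/def2-SVP in the gas phase. It also has a -39.5 kcal/mol reaction energy in electronic energy between the minima at the two ends of the path at ωB97M-V/def2-TZVP//B3LYP-D3(BJ)/def2-SVP in the gas phase. The calculation adds a -48.8 kcal/mol reaction energy in electronic energy between the separate, relaxed molecules of the two sides at ωB97M-V/def2-TZVP//B3LYP-D3(BJ)/def2-SVP in the gas phase. The blind forecast of -47.0 kcal/mol for the reaction energy in electronic energy between the separate, relaxed molecules of the two sides at ωB97M-V/def2-TZVP//B3LYP-D3(BJ)/def2-SVP in the gas phase lies 1.8 kcal/mol over the calculated value and counts as a hit.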